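I start with the drawing: `C[S:9]Cc1ccccc1F.C=C[CH2:1][Cl:2]>>C=C[CH2:1][S@+:9](C)Cc1ccccc1F.[Cl-:2]`. Sulfur S9 carries a methyl group and a methylene group, and that methylene is bonded to a benzene ring with fluorine on the neighbouring ring carbon. In the other partner, C1 is a methylene group with a vinyl group on one side and Cl2 on the other. The step drawn here, read from left to right, is a bimolecular alkylation of a sulfide by an alkyl halide to a sulfonium salt. S9-C1 forms. C1-Cl2 breaks. On the right, S9 bears three carbon groups and a positive formal charge, and Cl2 stands alone as a chloride ion with a negative one.

I have one step and one saddle point to think about. How high is that saddle point? In which kind of energy do I count it? From which starting point? I fix the convention now. Barriers are counted from the separated molecules; unless something else is named they are given in electronic energy, in a conductor-like polarizable continuum model of acetonitrile, at ωB97M-V/def2-TZVP//B3LYP-D3(BJ)/ma-def2-SVP (with p functions on hydrogen); the geometries were optimised in that medium too.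

I take the bare number at once. The calculation gives a barrier of 20.1 kcal/mol in electronic energy above the separated molecules at ωB97M-V/def2-TZVP//B3LYP-D3(BJ)/ma-def2-SVP (with p functions on hydrogen) in a conductor-like polarizable continuum model of acetonitrile. Now I bring in zero-point energy, and I note a barrier of 20.1 kcal/mol in electronic energy with zero-point energy above the separated molecules at ωB97M-V/def2-TZVP//B3LYP-D3(BJ)/ma-def2-SVP (with p functions on hydrogen) in a conductor-like polarizable continuum model of acetonitrile. Enthalpy is next, with a barrier of 20.5 kcal/mol in enthalpy above the separated molecules at ωB97M-V/def2-TZVP//B3LYP-D3(BJ)/ma-def2-SVP (with p functions on hydrogen) in a conductor-like polarizable continuum model of acetonitrile. Free energy comes after that. I write down a barrier of 30.8 kcal/mol in free energy (harmonic, 1 atm) above the separated molecules at ωB97M-V/def2-TZVP//B3LYP-D3(BJ)/ma-def2-SVP (with p functions on hydrogen) in a conductor-like polarizable continuum model of acetonitrile. The low modes are the next item, and I note a barrier of 32.4 kcal/mol in free energy (low modes after Grimme, 1 atm) above the separated molecules at ωB97M-V/def2-TZVP//B3LYP-D3(BJ)/ma-def2-SVP (with p functions on hydrogen) in a conductor-like polarizable continuum model of acetonitrile.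

One choice remains on this list. The standard state of a free energy for dissolved molecules is the reference pressure or concentration at which each species is counted. I go back to the harmonic modes with the other standard state and reach a barrier of 28.9 kcal/mol in free energy (harmonic, 1 M) above the separated molecules at ωB97M-V/def2-TZVP//B3LYP-D3(BJ)/ma-def2-SVP (with p functions on hydrogen) in a conductor-like polarizable continuum model of acetonitrile. I keep that standard state and return to the low modes, which brings me to a barrier of 30.5 kcal/mol in free energy (low modes after Grimme, 1 M) above the separated molecules at ωB97M-V/def2-TZVP//B3LYP-D3(BJ)/ma-def2-SVP (with p functions on hydrogen) in a conductor-like polarizable continuum model of acetonitrile.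

Now the starting point. The two partners also form a complex, and that minimum stands at the reactant end of the path. Counting from it, I find a barrier of 24.6 kcal/mol in electronic energy above the complex of the two partners at ωB97M-V/def2-TZVP//B3LYP-D3(BJ)/ma-def2-SVP (with p functions on hydrogen) in a conductor-like polarizable continuum model of acetonitrile. In free energy, the same complex gives a barrier of 24.3 kcal/mol in free energy (low modes after Grimme, 1 M) above the complex of the two partners at ωB97M-V/def2-TZVP//B3LYP-D3(BJ)/ma-def2-SVP (with p functions on hydrogen) in a conductor-like polarizable continuum model of acetonitrile. How far apart do the two zeros lie? Counted from the complex of the two partners the barrier in electronic energy at B3LYP-D3(BJ)/ma-def2-SVP (with p functions on hydrogen) in a conductor-like polarizable continuum model of acetonitrile is 5.2 kcal/mol higher than counted from the separated molecules. One caution: in a basis of this size each partner borrows the other's basis functions once the two are close, which lowers the complex and the transition state by a few kcal/mol against the separated molecules (basis-set superposition).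

I turn to the far end of the path. Where does the step lead? The step has a -5.6 kcal/mol reaction energy in electronic energy between the minima at the two ends of the path at B3LYP-D3(BJ)/ma-def2-SVP (with p functions on hydrogen) in a conductor-like polarizable continuum model of acetonitrile. It also has a -1.8 kcal/mol reaction energy in electronic energy between the minima at the two ends of the path at ωB97M-V/def2-TZVP//B3LYP-D3(BJ)/ma-def2-SVP (with p functions on hydrogen) in a conductor-like polarizable continuum model of acetonitrile.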